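The ring in which the bonds change comes out of this reaction: `[N-:6]=[N+:4]=[O:1].COC(=O)[C:2](NC(C)=O)=[CH2:7]>>COC(=O)[C@:2]1(NC(C)=O)[O:1][N:4]=[N:6][CH2:7]1`. Two partners stand on the left. One is nitrous oxide, a chain of three atoms with N4 in the middle, O1 at one end and N6 at the other, drawn with a formal plus on N4 and a formal minus on N6. The other is an alkene with a methylene end, C7, and a substituted end, C2, which carries the ester group and the acetamido group.

So the thing to look for is which ends meet. The ends of the chain are O1 and N6, and the ends of the alkene are C2 and C7. The product pairs them this way: O1 goes to C2, and N6 goes to C7. The oxygen lands on the substituted carbon and the end nitrogen on the methylene carbon. Two new bonds form, O1-C2 and N6-C7, in the same step. At the saddle point the reacting atoms O1, N4, N6, C7 and C2 form a ring of five atoms, and the ester carbonyl group is s-trans to the reacting C2-C7 double bond.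

Now for what the new bonds take from the old ones. C2-C7 drops to a single bond, so the alkene is gone. O1-N4 drops to a single bond as well. N6-N4 is drawn as a double bond on both sides of the arrow. The product is a ring of five atoms, running C2, O1, N4, N6, C7 and back to C2, and it is drawn with no formal charges. C2 now holds four different groups: O1, C7, the ester group and the acetamido nitrogen. The product is drawn as one mirror form at that centre. C7 remains a methylene carbon, now sitting between C2 and N6. The ester group and the acetamido group carry no labelled atoms, and their own bonds stay as drawn.

Energies are electronic, at B3LYP-D3(BJ)/def2-SVP; the barrier is counted from the complex of the two partners; each number in a solvent rests on single points at the gas-phase geometries and is set against the gas phase; 0.5 kcal/mol or less counts as about the same. The calculation gives this step a barrier of 26.0 kcal/mol in the gas phase. With the conductor-like model, acetonitrile lowers the barrier by 0.6 kcal/mol; toluene lowers it by 0.3 kcal/mol: the second counts as about the same as in the gas phase. With SMD, acetonitrile lowers the barrier by 1.8 kcal/mol; toluene lowers it by 0.9 kcal/mol. For acetonitrile SMD leaves the barrier 1.2 kcal/mol below the conductor-like model's, the larger of the two gaps between the models. The ester group and the acetamido nitrogen both stay on C2 in the product. By charge is meant the IAO charge. The labelled atoms are O1, N4 and N6 of the chain and C2 and C7 of the alkene: O1-C2 and N6-C7 are the new bonds, O1-N4 drops to a single bond, C2-C7 drops to a single bond, and N6-N4 stands double as drawn on both sides. At the transition state the labelled atoms bear 0.16 e less charge, signs aside, than at the reactant end of the path. In every 100 steps computed alike whose labelled atoms bear over 0.10 e less charge, signs aside, at the transition state, acetonitrile in the conductor-like model lowers the barrier in 31, raises it in 34 and leaves it about the same in 35: this step belongs to the 31 with the lower barrier; in SMD acetonitrile lowers this step's barrier.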